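What happens when this boron compound meets this aldehyde, and how should I read a barrier quoted for the step?

Let us begin with what sits on the reacting atoms. In `C1CO[B:8]([CH2:4][CH:6]=[CH2:5])O1`, boron B8 stands in a five-membered ring with two oxygen atoms, which are bridged by two carbons, and its third bond goes to the methylene carbon C4. C4 is joined to C6, and C6 carries a double bond to the terminal methylene carbon C5. In `CCC[CH:7]=[O:1]`, the carbonyl carbon C7 bears a hydrogen and a propyl chain and has a double bond to O1. The product as drawn is `CCC[C@@H:7]([CH2:5][CH:6]=[CH2:4])[O:1][B:8]1OCCO1`. The step drawn here, read from left to right, is an allylboration of an aldehyde.

Now take the changes bond by bond. The terminal carbon attacks the carbonyl carbon, and C5-C7 forms. The carbonyl oxygen binds boron, and B8-O1 forms. C4-B8 breaks. Along the three-carbon chain, C6-C4 rises to a double bond and C5-C6 drops to a single bond, while O1-C7 drops to a single bond. At the saddle point, the reacting atoms form a ring of six atoms, a boat. In the product, C7 carries O1 and C5 beside its hydrogen and propyl chain, B8 carries O1 in place of C4, and C4 is a terminal methylene carbon.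

Measured from the separated molecules, the two barriers share one level, B3LYP-D3(BJ)/def2-SVP, which also gave geometries and harmonic frequencies; each gas counts as ideal, 1 atm, 298.15 K; in this class two molecules meet at the saddle point. From electronic to Gibbs free energy a barrier adds three changes: zero-point energy, thermal enthalpy, and entropy times minus the temperature. This step's barrier is 6.8 kcal/mol in electronic energy and 25.3 kcal/mol in free energy: a correction of +18.5 kcal/mol. The entropy term alone comes to +17.6 kcal/mol: at the saddle point two molecules move as one unit, and free motion has turned into vibration. Among 56 steps of this class the correction runs from +16.3 kcal/mol to +18.2 kcal/mol in four cases of five, with +17.2 kcal/mol as its median; the step told here lies over that range. To estimate a further step of this class, add 17.2 kcal/mol to its electronic barrier and expect to be within 1.0 kcal/mol, as for at least four in five counted steps. Applied here the rule yields 24.0 kcal/mol, the calculation 25.3 kcal/mol; that leaves 1.3 kcal/mol, which is outside the margin.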